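On seeing `FC(F)[CH2:1][OH:4].C/[N:5]=[CH:6]/c1cccc(C#N)c1>>FC(F)[CH:1]=[O:4].C[NH:5][CH2:6]c1cccc(C#N)c1`, the forecaster thought of one coupled movement, with a hydride and a proton crossing between the partners. As drawn, from left to right, this step is an uncatalysed transfer of two hydrogens from an alcohol to an imine. Partner A is `[OH:4][CH2:1]C(F)F`, which bears C1, H1, O4 and H4, and partner B is `C/[N:5]=[CH:6]/c1cccc(C#N)c1`, which bears N5 and C6.

The drawing fixes what must change. H1 has to leave C1 for C6, and H4 has to leave O4 for N5, so H1-C6 and H4-N5 form while H1-C1 and O4-H4 break. C1-O4 rises to a double bond, and C6-N5 drops to a single bond. A difluoromethyl group stands on C1, and the aryl ring on C6 carries a cyano group in the meta position.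

The forecaster reasoned that the difluoromethyl group would make H1 a poor hydride. It reasoned that the cyano group would help at C6 without making up for that poor delivery. The forecaster thought that a hydride leaving a neutral carbon, with no Lewis acid at the acceptor, would have to be paid for in the barrier. The forecaster judged that the step should be uphill. It concluded that an uphill step should have a late transition state. H1 should then stand past the midpoint of its journey to C6, and the O4-H4 bond should be clearly stretched though still unbroken. The forecaster guessed a distance for each of those two bonds and a height for the barrier.

What has to be known at the saddle point? The plain thing comes before any interpretation: where each moving hydrogen stands. On the carbon it leaves, the calculation places H1-C1 at 1.11 Å at the reactant end of the path and H1-C1 at 1.29 Å at the transition state. How long is the contact H1 makes with its new carbon? The path gives H1-C6 at 1.11 Å at the product end of the path and H1-C6 at 1.51 Å at the transition state. The forecast of 1.32 Å for H1-C6 was 0.19 Å too short.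

The hydroxyl hydrogen is the next thing to pin down. The optimised structures have O4-H4 at 0.99 Å at the reactant end of the path and O4-H4 at 1.58 Å at the transition state. The forecast of 1.18 Å for O4-H4 was 0.40 Å too short. And where has H4 gone? The nitrogen side has H4-N5 at 1.07 Å and H4-N5 at 1.02 Å at the product end of the path.

A distance can mislead, so how much of each bond is present at the saddle point? That calls for a defined measure. Bond orders are Wiberg bond orders in the IAO basis and charges are IAO charges, at B3LYP-D3(BJ)/def2-SVP. On the two bonds that break, the bond order of H1-C1 at the transition state, 0.55, is larger than that of O4-H4, 0.16. On the two that form, the bond order of H1-C6 at the transition state, 0.34, is smaller than that of H4-N5, 0.73.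

How far has each of them travelled between its two ends? O4-H4 has made 80% of its change in bond order at the transition state, and H4-N5 has made 78% of its change in bond order. H1-C1 has made 41% of its change in bond order, and H1-C6 has made 37% of its change in bond order. On average the four forming and breaking bonds stand at 59% of their change in bond order, and the four bonds show a synchronicity of 0.77 at the transition state. Now the place of the saddle point on the path. The blind forecast that the transition state would be late does not hold: this is a central transition state.

That leaves the energy, and an energy means nothing until its terms are stated. The level is ωB97X-D/def2-SVP//B3LYP-D3(BJ)/def2-SVP in the gas phase, the energies are given in electronic energy and a barrier is counted from the complex of the two partners, unless something else is named. The step as a whole carries a reaction energy of 10.1 kcal/mol between the minima at the two ends of the path, in electronic energy at ωB97X-D/def2-SVP//B3LYP-D3(BJ)/def2-SVP in the gas phase. Where does the cost lie at the saddle point? The electronic distortion energy of partner B at B3LYP-D3(BJ)/def2-SVP in the gas phase, 11.6 kcal/mol, is smaller than that of partner A, 93.2 kcal/mol. Against this stands an electronic interaction energy of -85.7 kcal/mol between the two distorted partners at the transition state at B3LYP-D3(BJ)/def2-SVP in the gas phase. From the separated molecules, one finds a barrier that comes to 19.2 kcal/mol above the separated molecules, in electronic energy at B3LYP-D3(BJ)/def2-SVP in the gas phase. How high is the climb from the complex of the two partners? The calculation gives a barrier that comes to 37.4 kcal/mol above the complex of the two partners, in electronic energy at ωB97X-D/def2-SVP//B3LYP-D3(BJ)/def2-SVP in the gas phase. The blind forecast of 37.0 kcal/mol for the barrier in electronic energy above the complex of the two partners at ωB97X-D/def2-SVP//B3LYP-D3(BJ)/def2-SVP in the gas phase was 0.4 kcal/mol too low, which counts as a hit.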